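Look at what sits on the reacting atoms in this drawing: `N#Cc1ccc([S@:6](=O)[O:5][CH2:2][C:1]#[CH:7])cc1>>N#Cc1ccc([S@@:6](=O)([CH:7]=[C:1]=[CH2:2])=[O:5])cc1`. The step drawn here, read from left to right, is a [2,3] rearrangement of a propargyl sulfinate to an allenyl sulfone. What does the left side hold? Sulfur S6 carries a para-cyanophenyl ring, a terminal oxygen drawn with a double bond, and O5, which is singly bonded to S6 and links it to the carbon chain. That chain begins at C2, a methylene carbon bearing O5 and two hydrogens. C2 is joined to the alkyne carbon C1, and a triple bond ties C1 to C7, the terminal carbon with its one hydrogen. Which bonds must change? C2-O5 breaks, and C7-S6 forms as a new bond between the alkyne end and sulfur. C1-C2 rises to a double bond, O5-S6 rises to a double bond, and C7-C1 drops to a double bond. And what is new on the right? S6 now bears two doubly bonded oxygens beside the aryl ring and an allenyl chain, attached through C7 and ending in C2 as a methylene end. At the saddle point, the five reacting atoms S6, O5, C2, C1 and C7 form a ring. The two barriers are taken from the reactant at its lowest located minimum; one level serves throughout, B3LYP-D3(BJ)/def2-SVP, for geometries and harmonic frequencies too; free energies are for an ideal gas at 1 atm, 298.15 K; in this class one molecule passes through the saddle point. A free energy of activation holds more than the electronic barrier: the changes in zero-point energy and thermal enthalpy, and the entropy change times minus the temperature. +1.8 kcal/mol: that is the correction of this step, whose barrier is 33.1 kcal/mol in electronic energy and 34.9 kcal/mol in free energy. Over 30 counted steps of the class: a median correction of +1.6 kcal/mol, 0.0 kcal/mol to +2.3 kcal/mol for four in five; this step's correction lies inside that range. Adding 1.6 kcal/mol to the electronic barrier of each of these steps gave the one in free energy to within 1.6 kcal/mol in at least four cases in five: the margin to keep. Here: 34.7 kcal/mol by the sum, 34.9 kcal/mol by the calculation: 0.2 kcal/mol apart, inside the margin.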